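In `COC(=O)[N-:1][N+:9](C)=[CH2:3].CC(=O)[C:7](C)=[CH2:5]>>COC(=O)[N:1]1[N:9](C)[CH2:3][C@:7](C)(C(C)=O)[CH2:5]1` the bonds to be made are C3-C7 and N1-C5. The bonds that give way are two double bonds: C3-N9 drops to a single bond, and C7-C5 drops to a single bond; no bond breaks outright. The step drawn here, read from left to right, is a 1,3-dipolar cycloaddition of an azomethine imine to an alkene.

On the left stands the azomethine imine `[CH2:3]=[N+:9](C)[N-:1]C(=O)OC`, whose reacting chain runs from the methylene end C3 through N9 to N1. N9 carries a methyl group and the formal positive charge. N1 carries the formal negative charge and a methoxycarbonyl group. Its partner is the ketone `[CH2:5]=[C:7](C)C(C)=O`, in which C7 bears a methyl group and an acetyl group and is double-bonded to the methylene end C5.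

On the right stands one neutral molecule, `COC(=O)[N:1]1[CH2:5][C@@:7](C)(C(C)=O)[CH2:3][N:9]1C`, with a five-membered ring made of N1, N9, C3, C7 and C5. The formal charges on N1 and N9 are gone. C3 and C5 are now ring methylene groups, each with its two hydrogens. C7 now has four carbon neighbours: C3, C5, the methyl carbon and the acetyl carbon. The product is drawn with a defined configuration at C7.

Electronic energies in the gas phase are used throughout; one set of geometries, optimised at B3LYP-D3(BJ)/def2-SVP, serves both levels; reaction energies are differences between the separate, relaxed molecules of the two sides. From M06-2X/def2-TZVP to ωB97M-V/def2-TZVP this step's reaction energy goes from -42.2 kcal/mol to -44.9 kcal/mol, a shift of -2.7 kcal/mol. Within the class, over 238 counted steps, the shift has a median of -2.9 kcal/mol, eight of ten from -3.4 kcal/mol to -2.3 kcal/mol; this step, one of those counted, lies inside that span. On a further step of the class, take 2.9 kcal/mol off its reaction energy at M06-2X/def2-TZVP to estimate the one at ωB97M-V/def2-TZVP, with a margin of 0.6 kcal/mol, as far as that span reaches from the median; that margin is on the change of level alone. Worked on this step, -42.2 kcal/mol less 2.9 kcal/mol makes -45.1 kcal/mol; the calculation at ωB97M-V/def2-TZVP has -44.9 kcal/mol; the two values lie 0.2 kcal/mol apart, inside the margin.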